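`CO[Si:6]C.Clc1ccccc1[SiH3:9]`

Follow the step in which the silicon atom Si6 of one molecule takes up the Si9-H9 bond of the other along its path, from the reactant end to the product end, and state its barrier.

Two bonds have to be made and one has to be broken: Si6-Si9 forms, Si6-H9 forms, and Si9-H9 breaks. Drawn with its labels, the reaction is `CO[Si:6]C.Clc1ccccc1[SiH3:9]>>CO[Si@@H:6](C)[SiH2:9]c1ccccc1Cl`. As drawn, from left to right, this step is an insertion of a silylene into the Si-H bond of a hydrosilane.

Read the two sides atom by atom. On the left, Si6 carries just two groups, a methoxy group bound through its oxygen and a methyl group, and it has no hydrogen. The second molecule is a benzene ring with a chlorine atom on one ring carbon and a silyl group on the neighbouring ring carbon. Its silicon atom Si9 holds three hydrogens, and one of these is H9. On the right, Si6 carries four groups: the methoxy group, the methyl group, the former H9 and Si9. Si9 keeps the ring and two hydrogens, and it has exchanged H9 for Si6. The chlorine atom and the ring stay as drawn. The atom H9 therefore passes from Si9 to Si6, and the two silicon atoms end up bonded to each other.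

What remains open lies along the path, and the numbers there need a common footing. What follows is electronic energy at B3LYP-D3(BJ)/def2-SVP in the gas phase, with each barrier counted from the complex of the two partners, wherever nothing else is named. Bond orders are Wiberg bond orders in the IAO basis.

The bonds to follow on the climb are Si6-Si9, Si6-H9 and Si9-H9. 50% of the way along the stretch of the path in which the bonds change, the electronic energy at B3LYP-D3(BJ)/def2-SVP in the gas phase lies 11.0 kcal/mol above the complex of the two partners; Si6-Si9 measures 2.60 Å (bond order 0.38), Si6-H9 measures 1.98 Å (0.26), Si9-H9 measures 1.54 Å (0.68).

Where does the transition state lie? The transition state lies at 68% of the stretch of the path in which the bonds change.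

How high does it stand? The climb to that point comes out as a barrier of 14.2 kcal/mol in electronic energy above the complex of the two partners at B3LYP-D3(BJ)/def2-SVP in the gas phase, beside a barrier of 13.8 kcal/mol in electronic energy above the complex of the two partners at ωB97M-V/def2-TZVP//B3LYP-D3(BJ)/def2-SVP in the gas phase.

How far have the three bonds moved at that point? At the transition state the three forming and breaking bonds stand, on average, at 57% of their change in bond order; under 40% counts as early and over 60% as late, so it is central; the per cent of the stretch measures something else, the place on the way. Along the path the bonds change in one stage.

Beyond the transition state the bonds to read are again Si6-Si9, Si6-H9 and Si9-H9. 75% of the way along the stretch of the path in which the bonds change, the electronic energy at B3LYP-D3(BJ)/def2-SVP in the gas phase lies 13.3 kcal/mol above the complex of the two partners; Si6-Si9 measures 2.37 Å (bond order 0.74), Si6-H9 measures 1.70 Å (0.58), Si9-H9 measures 1.79 Å (0.32).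

The path goes on beyond the point at 75% of that stretch: the energy there is still 48.8 kcal/mol above the minimum at the product end of the path. The step as a whole has a reaction energy that comes to -35.5 kcal/mol in electronic energy between the minima at the two ends of the path at B3LYP-D3(BJ)/def2-SVP in the gas phase.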